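The bonds to be made and broken in `C[C:2]1(C)[CH:1]=[C:4](C(F)F)[CH:3]=[CH:9][S:5]1>>C[C:2](C)=[CH:1]/[C:4](C(F)F)=[CH:3]\[CH:9]=[S:5]` are quickly named: S5-C2 breaks, and no new bond forms. Reading the two drawings side by side, S5-C9 rises to a double bond, C2-C1 rises to a double bond and C4-C3 rises to a double bond, while C1-C4 drops to a single bond and C3-C9 drops to a single bond. C2 carries two methyl groups and C4 a difluoromethyl group, and the six-membered ring of the reactant becomes an open chain that ends in a carbon-sulfur double bond. As drawn, from left to right, this step is a six-electron ring opening of a 2H-thiopyran, in which the bond from sulfur to the saturated ring carbon breaks, to an open-chain thiocarbonyl compound with a cis middle double bond.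

The saddle point and the minima on both sides were optimised at B3LYP-D3(BJ)/def2-SVP in the gas phase. Every other level named below is a single point on those structures. How high does the saddle point stand above the reactant? How much does that figure depend on the level at which the energy is evaluated, and what becomes of the reaction energy from one level to the next? For all that comes, energies are given in electronic energy at B3LYP-D3(BJ)/def2-SVP in the gas phase and a barrier is counted from the reactant at its lowest located minimum, unless something else is named.

The shifts come before the barriers, one level at a time, and five levels are to be taken. Begin with the two whose names open like that of the geometry's own level. With B3LYP-D3(BJ)/def2-SVP as the reference, B3LYP/6-31G(d)//B3LYP-D3(BJ)/def2-SVP moves the barrier, counted from the reactant at its lowest located minimum, by no more than 0.5 kcal/mol, in electronic energy in the gas phase: the two values count as about the same. For the second of that pair, with B3LYP-D3(BJ)/def2-SVP as the reference, B3LYP-D3(BJ)/6-31G(d)//B3LYP-D3(BJ)/def2-SVP moves the barrier, counted from the reactant at its lowest located minimum, by no more than 0.4 kcal/mol, in electronic energy in the gas phase: the two values count as about the same. Then come two levels that share one basis set, each with a functional of its own. With B3LYP-D3(BJ)/def2-SVP as the reference, M06-2X/def2-TZVP//B3LYP-D3(BJ)/def2-SVP gives a barrier, counted from the reactant at its lowest located minimum, that is 7.0 kcal/mol higher, in electronic energy in the gas phase. For the other of the two, with B3LYP-D3(BJ)/def2-SVP as the reference, ωB97M-V/def2-TZVP//B3LYP-D3(BJ)/def2-SVP gives a barrier, counted from the reactant at its lowest located minimum, that is 8.1 kcal/mol higher, in electronic energy in the gas phase. The one level left keeps the basis set of the geometry's own level under another functional. With B3LYP-D3(BJ)/def2-SVP as the reference, ωB97X-D/def2-SVP//B3LYP-D3(BJ)/def2-SVP gives a barrier, counted from the reactant at its lowest located minimum, that is 6.1 kcal/mol higher, in electronic energy in the gas phase.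

Now the barriers themselves, in that order, with the geometry's own level at the head: one set of structures, the saddle point and the minima on both sides as optimised at B3LYP-D3(BJ)/def2-SVP, gives a barrier in electronic energy above the reactant at its lowest located minimum in the gas phase of 24.0 kcal/mol at B3LYP-D3(BJ)/def2-SVP, 23.5 kcal/mol at B3LYP/6-31G(d), 23.6 kcal/mol at B3LYP-D3(BJ)/6-31G(d), 31.0 kcal/mol at M06-2X/def2-TZVP, 32.1 kcal/mol at ωB97M-V/def2-TZVP and 30.1 kcal/mol at ωB97X-D/def2-SVP.

The last question concerns the reaction energies, taken in the same order of levels. The geometry's own level comes first, with a reaction energy that comes to 15.3 kcal/mol between the reactant and the product, each at its lowest located minimum, in electronic energy at B3LYP-D3(BJ)/def2-SVP in the gas phase. Next stands a reaction energy that comes to 10.8 kcal/mol between the reactant and the product, each at its lowest located minimum, in electronic energy at B3LYP/6-31G(d)//B3LYP-D3(BJ)/def2-SVP in the gas phase, and beside it a reaction energy that comes to 13.5 kcal/mol between the reactant and the product, each at its lowest located minimum, in electronic energy at B3LYP-D3(BJ)/6-31G(d)//B3LYP-D3(BJ)/def2-SVP in the gas phase. The pair that shares one basis set brings a reaction energy that comes to 18.2 kcal/mol between the reactant and the product, each at its lowest located minimum, in electronic energy at M06-2X/def2-TZVP//B3LYP-D3(BJ)/def2-SVP in the gas phase and a reaction energy that comes to 19.5 kcal/mol between the reactant and the product, each at its lowest located minimum, in electronic energy at ωB97M-V/def2-TZVP//B3LYP-D3(BJ)/def2-SVP in the gas phase. Closing the series is a reaction energy that comes to 18.0 kcal/mol between the reactant and the product, each at its lowest located minimum, in electronic energy at ωB97X-D/def2-SVP//B3LYP-D3(BJ)/def2-SVP in the gas phase.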